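Question: for the step `C=[C:6](/[N:4]=[C:7](\C)O)[C:5](C)=O>>C=[C:6]=[N:4][C:7](C)(O)[C:5](C)=O`, what would somebody who sees only the structures say about the barrier, the partial bonds and the look of the transition state, and what does the calculation return on each item?

On seeing the structures, the forecaster thought of a shift of the acetyl group across the nitrogen atom. The drawn structures show what has to happen. In the reactant `C=[C:6](/[N:4]=[C:7](\C)O)[C:5](C)=O` the acetyl carbon C5 is bonded to C6, the carbon that also carries the terminal methylene group and N4. In the product `C=[C:6]=[N:4][C:7](C)(O)[C:5](C)=O` the same acetyl carbon stands on C7, beside the methyl and the hydroxyl group. The bond C5-C6 breaks and the bond C7-C5 forms. C6-N4 rises to a double bond, and C7-N4 drops to a single bond. The reacting atoms C5, C6, N4 and C7 close a ring of four atoms at the transition state.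

The forecaster reasoned that a migrating carbon would have to keep partial bonding to both termini at once. It reasoned that overlap to both ends should be poor in so tight an array, so that the climb should be costly. The forecaster argued that the carbonyl group on C5 could take up electron density from the nitrogen lone pair during the shift, and that this would make the acyl transfer cheaper than a plain carbon migration. The forecaster judged the cumulated product to be the less stable side. From these thoughts the forecaster expected a transition state balanced between bond making and bond breaking, neither reactant-like nor product-like. Both partial bonds should be stretched, and the forecaster expected the forming one to be the longer of the two because the product side was thought to be the less stable one, a mistaken argument, since by Hammond's postulate a less stable product points to a later transition state and a shorter forming bond.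

Now the calculation, beginning with the geometry. The bond to be given up starts with C5-C6 measuring 1.51 Å at the reactant end of the path, and the optimised saddle point has C5-C6 measuring 2.05 Å at the transition state. On this distance, the forecast of 2.05 Å for C5-C6 was exactly right, which counts as a hit. The new contact appears at the same structure with C7-C5 measuring 2.04 Å, on its way to C7-C5 measuring 1.56 Å at the product end of the path. The blind forecast of 2.12 Å for C7-C5 at the transition state was 0.08 Å too long, which counts as a hit.

The next question is how far the bonding has changed at that point. For this, by bond order is meant the Wiberg bond order in the IAO basis, by charge the IAO charge, at B3LYP-D3(BJ)/def2-SVP. The two partial bonds of the migrating carbon show a bond order of 0.35 for C5-C6 at the transition state and a bond order of 0.35 for C7-C5. Along the two ring bonds to nitrogen the calculation finds a bond order of 1.44 for C6-N4 and a bond order of 1.23 for C7-N4. Counted as progress, C5-C6 has covered 65% of the way to its product bond order, while C7-C5 has covered 38% of the way to its product bond order. Over both, the two forming and breaking bonds have made 52% of their change in bond order on average. As to where the saddle point lies on the path, the blind forecast that the transition state would be central holds: the saddle point is central.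

What remains is the height of the climb. A word on conventions: the level is ωB97M-V/def2-TZVP//B3LYP-D3(BJ)/def2-SVP in the gas phase and the energies are given in electronic energy, unless something else is named; a barrier is counted from the minimum at the reactant end of the path. The two ends of the path are separated by a reaction energy of 19.5 kcal/mol in electronic energy between the minima at the two ends of the path at ωB97M-V/def2-TZVP//B3LYP-D3(BJ)/def2-SVP in the gas phase. With the geometries left untouched, two other functionals were tried, and they return a barrier of 90.4 kcal/mol in electronic energy above the minimum at the reactant end of the path at B3LYP-D3(BJ)/def2-SVP in the gas phase and a barrier of 91.3 kcal/mol in electronic energy above the minimum at the reactant end of the path at M06-2X/def2-TZVP//B3LYP-D3(BJ)/def2-SVP in the gas phase. The reference value for this acetyl shift is a barrier of 93.5 kcal/mol in electronic energy above the minimum at the reactant end of the path at ωB97M-V/def2-TZVP//B3LYP-D3(BJ)/def2-SVP in the gas phase. Regarding that height, the blind forecast of 42.0 kcal/mol for the barrier in electronic energy above the minimum at the reactant end of the path at ωB97M-V/def2-TZVP//B3LYP-D3(BJ)/def2-SVP in the gas phase was 51.5 kcal/mol too low.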